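Let us start with what the forecaster has on the board: the two structures, the bonds that change, the level and the medium. It has no number from the calculation, neither an energy nor a length. We write the step up as drawn: `[cH:2]1[cH:5][n:7][n:3][cH:6][n:4]1.O=[N+]([O-])/[CH:9]=[CH:10]/C1CC1>>O=[N+]([O-])[C@@H:9]1[C@H:6]2[N:3]=[N:7][C@H:5]([CH:2]=[N:4]2)[C@H:10]1C1CC1`

As drawn, from left to right, this step is a Diels-Alder reaction of an azine with an alkene or allene.

Partner A is `[cH:2]1[cH:5][n:7][n:3][cH:6][n:4]1`, which bears C2, N3, N4, C5, C6 and N7, and partner B is `O=[N+]([O-])/[CH:9]=[CH:10]/C1CC1`, which bears C9 and C10.

Let us walk around the ring of partner A: C2, C5, N7, N3, C6, N4, and back to C2. So C5 and C6 flank the N7-N3 unit, and C2 and N4 join them by the other route. In partner B, C9 carries the nitro group and C10 carries the cyclopropyl group. Two bonds form, C5-C10 and C6-C9, so the two alkene carbons bridge partner A across C5 and C6. In the product as drawn, N7-N3 rises to a double bond, C2-N4 rises to a double bond, and C10-C9 drops to a single bond.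

Now the forecaster's reasoning, starting with the height of the barrier. The forecaster reasoned that partner A would be strongly electron-poor and would want an electron-rich alkene. It judged partner B to be electron-poor as well, which would make the orbital match poor. The forecaster thought that disturbing the ring of partner A would add to the cost. It concluded that the barrier would carry both of these costs.

On the two new bonds, the forecaster reasoned that the nitro group would polarize the alkene and make C10 the electrophilic terminus. It expected the charge developing at C9 to spread into the nitro group, so that C6-C9 would feel no need to close early. The forecaster concluded that C5-C10 would be the shorter and more advanced bond and that C6-C9 would trail it by a clear margin. It also concluded that the transition state would be central.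

Let us turn to the calculation, and to energies, where we need a convention: unless something else is named, barriers are counted from the complex of the two partners and given in electronic energy, in the gas phase, at ωB97M-V/def2-TZVP//B3LYP-D3(BJ)/def2-SVP. For the climb, the calculation gives a 28.3 kcal/mol barrier above the complex of the two partners, in electronic energy at ωB97M-V/def2-TZVP//B3LYP-D3(BJ)/def2-SVP in the gas phase. The blind forecast of 28.0 kcal/mol for the barrier in electronic energy above the complex of the two partners at ωB97M-V/def2-TZVP//B3LYP-D3(BJ)/def2-SVP in the gas phase turned out 0.3 kcal/mol too low, which counts as a hit. Across the whole step we write down a -8.7 kcal/mol reaction energy between the minima at the two ends of the path, in electronic energy at ωB97M-V/def2-TZVP//B3LYP-D3(BJ)/def2-SVP in the gas phase.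

Which frontier pairing lies closer? The gap from the HOMO of partner B to the LUMO of partner A at B3LYP-D3(BJ)/def2-SVP, 5.3 eV, is larger than the gap from the HOMO of partner A to the LUMO of partner B at B3LYP-D3(BJ)/def2-SVP, 4.3 eV.

Next we go to the saddle point itself, which carries a single imaginary frequency of 511i cm-1. For the bond between C5 and C10, the optimised structure has C5-C10 at 2.12 Å at the transition state. The forecast of 2.15 Å for C5-C10 turned out 0.03 Å too long, which counts as a hit. On the other flank of the ring, the same structure has C6-C9 at 2.08 Å. The forecast of 2.40 Å for C6-C9 turned out 0.32 Å too long. For scale, we set beside these C5-C10 at 1.57 Å at the product end of the path and C6-C9 at 1.55 Å.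

Before we ask how far each bond has come, one definition: by bond order is meant the Wiberg bond order in the IAO basis, by charge the IAO charge, at B3LYP-D3(BJ)/def2-SVP. For the two forming bonds, the bond order of C5-C10 at the transition state, 0.41, and that of C6-C9, 0.42, are about the same. Inside partner A, the computed structure has a bond order of 1.67 for N7-N3 at the transition state and a bond order of 1.62 for C2-N4. Around C5 we read a bond order of 1.20 for C5-N7 and a bond order of 1.21 for C2-C5. Around C6 we read a bond order of 1.18 for N3-C6 and a bond order of 1.24 for C6-N4. On partner B, the alkene link stands with a bond order of 1.36 for C10-C9.

How much charge has moved between the partners at this point? Partner A has taken up 0.03 e of charge at the transition state, and partner B has given up 0.03 e of charge at the transition state.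

What does the motion across the saddle look like? In the imaginary mode, C5-C10 makes up 43% of the stretching of the two forming bonds in the imaginary mode, and C6-C9 makes up 57% of the stretching of the two forming bonds in the imaginary mode. C6-C9 and C5-C10 are about equally far along at the transition state, with a synchronicity of 0.99 at the transition state. Along the path, along the path C6-C9 and C5-C10 change together, and the path has a single stage.

That leaves the position of the saddle point on the path. On average the two forming bonds stand at 45% of their change in bond order at the transition state. The blind forecast that the transition state would be central holds: the saddle point is central.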